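`c1ccc([C:1]#[N+:7][CH2-:9])cc1.c1cc(C[C:5]#[CH:6])co1>>c1ccc([C:1]2=[N:7][CH2:9][C:5](Cc3ccoc3)=[CH:6]2)cc1`

`[CH:1]#[N+:7][CH2-:9].c1cc(C[C:5]#[CH:6])co1>>c1cc(C[C:5]2=[CH:6][CH:1]=[N:7][CH2:9]2)co1`

The pair shown is made of two reactions of a single class: each time, from left to right as drawn, a 1,3-dipolar cycloaddition of a nitrile ylide to an alkyne.

Both reactions use the same alkyne. It is a terminal one: C6 carries its hydrogen, and C5 carries a methylene link out to a furan ring. On the left-hand side of each reaction this alkyne stands beside a nitrile ylide, a chain of three atoms, C1, N7 and C9, with a triple bond at the C1 end, a positive charge on N7 and a negative charge on the methylene end C9. On the right-hand side stands one molecule, with a five-membered ring of C1, N7, C9, C5 and C6 and with the formal charges gone. That right-hand side has two bonds that the left-hand side has not: C1-C6 and C9-C5, both new. No link between two atoms is gone outright: C6-C5 is a triple bond on the left and a double bond on the right, and the triple bond at the C1 end is a double bond to nitrogen in the ring. The one group changed is the group on C1. In the phenyl member C1 carries a phenyl ring; in the hydrogen member it carries a hydrogen atom. On the left-hand side that group sits at the end of the triple bond; on the right-hand side it sits on the ring carbon between N7 and C6. On both sides it stands directly on C1, an atom where a new bond forms.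

At neither level is a structure relaxed again: reactants and products stand as optimised at B3LYP-D3(BJ)/def2-SVP; which member has the lower, that is the more negative, reaction energy is said only for differences above 1.0 kcal/mol; one definition serves both members: right-hand side less left-hand side, taken between the separate, relaxed molecules of the two sides; the reaction energies compared are electronic ones, for the gas phase.

At B3LYP-D3(BJ)/def2-SVP, -95.0 kcal/mol is computed as the reaction energy of the phenyl member, -93.9 kcal/mol as that of the hydrogen member; the two differ by 1.1 kcal/mol, with the phenyl member the lower.

Taken at B3LYP-D3(BJ)/def2-TZVP, the reaction energy is -89.0 kcal/mol in the phenyl member's case and -88.4 kcal/mol in the hydrogen member's: too close to call, the difference being 0.6 kcal/mol.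

The hydrogen member's reaction energy less the phenyl member's equals the energy of an exchange on paper, in which the hydrogen member's reaction runs forwards and the phenyl member's backwards.

The shifts from B3LYP-D3(BJ)/def2-SVP to B3LYP-D3(BJ)/def2-TZVP are +6.0 kcal/mol (the phenyl member) and +5.5 kcal/mol (the hydrogen member); that takes the difference from +1.1 kcal/mol to +0.6 kcal/mol: a change of 0.5 kcal/mol.

The count for this class covers 330 pairs built from 305 reactions: the median sizes are 5.7 kcal/mol for the shift of a reaction energy and 0.3 kcal/mol for the change of a difference; in eight pairs out of ten the change stays at 0.6 kcal/mol or less; a lower member can be named at B3LYP-D3(BJ)/def2-SVP in 193 pairs: at B3LYP-D3(BJ)/def2-TZVP the same member is lower in 174, the other in none, and the call is too close in 19; this pair was itself counted for the class.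

If a pair is a new one of this class, estimate the difference at B3LYP-D3(BJ)/def2-TZVP by the one at B3LYP-D3(BJ)/def2-SVP; eight times out of ten the two lie within 0.6 kcal/mol; in 174 of the 193 ranked pairs the lower member stays the same; for a single reaction energy the median shift is 5.7 kcal/mol: at least twice a difference's 0.3 kcal/mol; agreement between the two settings is counted; the accuracy of either level is a separate matter.

The rule, applied to this pair, misses by 0.5 kcal/mol, within the 0.6 kcal/mol allowed; the ranking that can be given at B3LYP-D3(BJ)/def2-SVP, with the phenyl member lower, is too close to call at B3LYP-D3(BJ)/def2-TZVP.

How often such an estimate holds was counted on some computed cases of the class; for further cases it may hold less often.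

B3LYP-D3(BJ)/def2-TZVP puts the reaction energy too high: on the same geometries ωB97M-V/def2-TZVP gives -97.7 kcal/mol for the phenyl member.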